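What could the forecaster see, and what stayed hidden from it? It had the two structures, the bonds that change, the level and the medium, and it had no number of the calculation in hand. The step it looked at is this: `Cc1ccc([C@@H:6]([CH2:4][CH:3]=[CH2:5])[CH:9]=[CH2:8])cc1>>Cc1ccc(/[CH:6]=[CH:9]\[CH2:8][CH2:5][CH:3]=[CH2:4])cc1`.

As drawn, from left to right, this step is a Cope rearrangement.

What can be read off the drawing? In the reactant, C6 is a stereocentre that carries the methyl-substituted benzene ring, the vinyl unit of C9 and C8, and the allyl chain of C4, C3 and C5. C4-C6 breaks and C5-C8 forms, so the end carbons C5 and C8 become joined. C3-C4 rises to a double bond and C5-C3 drops to a single bond. C6-C9 rises to a double bond and C9-C8 drops to a single bond. In the product, the ring and the chain stand on the same side of the double bond between C6 and C9.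

What barrier should such a step have? The forecaster reasoned that this same-side double bond pointed to a boat-shaped ring of six atoms at the saddle point. It expected that boat to lie above the chair alternative. The forecaster argued that the aryl group on C6 would help, since radical-like character should build on C6 as C4-C6 lengthens. It expected the methyl group on the ring to change little. From these points the forecaster concluded that the barrier would sit under that of the unsubstituted boat and above that of a chair.

How long should the two bonds be at the saddle point? The forecaster pictured two coupled allyl fragments, with C4-C6 and C5-C8 both long. It reasoned that benzylic stabilisation would impart this dissociative character. It expected C5-C8 to be a little longer than C4-C6.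

Where should the saddle point lie along the path? The forecaster thought that the two distances would be nearly equal. It concluded that the transition state would be central.

How far apart do these atoms stand in the calculation? The bond that breaks comes first. The computed path opens with C4-C6 at 1.54 Å at the reactant end of the path. The optimised structure then has C4-C6 at 2.31 Å at the transition state, and the forecast of 2.25 Å for C4-C6 was 0.06 Å too short, which counts as a hit.

Now the new bond. The computed path closes with C5-C8 at 1.55 Å at the product end of the path. The optimised structure has C5-C8 at 2.35 Å at the transition state. The forecast of 2.30 Å for C5-C8 was 0.05 Å too short, which counts as a hit. Set side by side, C4-C6 at the transition state, 2.31 Å, is shorter than C5-C8, 2.35 Å.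

How high is the climb from the reactant? The level is ωB97X-D/def2-TZVP//B3LYP-D3(BJ)/def2-SVP in the gas phase, the energies are given in electronic energy and a barrier is counted from the reactant at its lowest located minimum, unless something else is named. This step's numbers are for its boat transition state. Over the whole step the calculation gives a -2.9 kcal/mol reaction energy in electronic energy between the reactant and the product, each at its lowest located minimum at ωB97X-D/def2-TZVP//B3LYP-D3(BJ)/def2-SVP in the gas phase. The climb itself is a barrier that comes to 47.1 kcal/mol in electronic energy above the reactant at its lowest located minimum at ωB97X-D/def2-TZVP//B3LYP-D3(BJ)/def2-SVP in the gas phase. The blind forecast of 39.0 kcal/mol for the barrier in electronic energy above the reactant at its lowest located minimum at ωB97X-D/def2-TZVP//B3LYP-D3(BJ)/def2-SVP in the gas phase was 8.1 kcal/mol too low.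

What kind of saddle point is this? The calculation locates it with a single imaginary frequency of 421i cm-1. The path runs in one stage.

How far have the bonds come on the way there? The bond orders are of Wiberg's kind, in the IAO basis and the charges are IAO charges, at B3LYP-D3(BJ)/def2-SVP. C5-C8 makes up 51% of the stretching of the two forming and breaking bonds in the imaginary mode, and C4-C6 makes up 49% of the stretching of the two forming and breaking bonds in the imaginary mode. For the two bonds that break and form, the calculation has a bond order of 0.35 for C4-C6 at the transition state and a bond order of 0.32 for C5-C8. Along C5-C3-C4 stand a bond order of 1.51 for C5-C3 and a bond order of 1.47 for C3-C4. Along C6-C9-C8 stand a bond order of 1.39 for C6-C9 and a bond order of 1.54 for C9-C8. C4-C6 stands at 64% of its change in bond order, and C5-C8 stands at 32% of its change in bond order. Along the path C4-C6 changes before C5-C8. The two forming and breaking bonds have made 48% of their change in bond order on average at the transition state. The step carries a synchronicity of 0.67 at the transition state. The blind forecast that the transition state would be central holds: the transition state is central.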